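In `CO[B:7](OC)[CH2:1]/[CH:2]=[CH:3]/C.FC(F)[CH:8]=[O:6]>>CO[B:7](OC)[O:6][C@@H:8](C(F)F)[C@@H:3](C)[CH:2]=[CH2:1]`, boron B7 carries two methoxy groups and the methylene end C1, C3 carries a methyl group, and the carbonyl carbon C8 carries a difluoromethyl group. C2 stands between C1 and C3, and O6 is double-bonded to C8.

The step drawn here, read from left to right, is an allylboration of an aldehyde.

As drawn, C3-C8 forms and B7-O6 forms while C1-B7 breaks. C2-C1 rises to a double bond, C3-C2 drops to a single bond, and O6-C8 drops to a single bond. At the transition state the reacting atoms form a ring of six atoms, in a boat.

From the structures one would expect the two fluorines next to C8 to pull electron density from the carbonyl and lower the barrier. The forecaster reasoned that the methoxy groups would dampen the Lewis acidity of boron and push the barrier back up. The forecaster concluded that these pulls would balance out at one blind figure for the barrier. It reasoned that C3-C8 would change before C1-B7 because C8 would attract the nucleophilic end C3 while boron was still attached. The transition state should be early because a strong new boron-oxygen bond and a new carbon-carbon bond would replace a weaker boron-carbon bond in a strongly exothermic step. The forecaster expected the whole change to run in one stage through one transition state.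

Now the path itself. For what comes next, unless something else is named, an energy here is an electronic energy at B3LYP-D3(BJ)/def2-SVP in the gas phase, and a barrier is counted from the complex of the two partners. The charges are IAO charges and the bond orders are of Wiberg's kind, in the IAO basis.

For the atoms B7, O6, C3 and C8, at 26% of the stretch of the path in which the bonds change the electronic energy at B3LYP-D3(BJ)/def2-SVP in the gas phase is 7.8 kcal/mol above the complex of the two partners, with C3-C8 at 2.66 Å (bond order 0.10), B7-O6 at 1.90 Å (0.32), C1-B7 at 1.64 Å (0.86).

Where does the transition state lie? The transition state lies at 49% of the stretch of the path in which the bonds change. The blind forecast that the transition state would be early holds: judged by how far the bond changes have come, the transition state is early.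

How high is the climb? The calculation gives a 9.7 kcal/mol barrier in electronic energy above the complex of the two partners at B3LYP-D3(BJ)/def2-SVP in the gas phase, next to a 14.2 kcal/mol barrier in electronic energy above the complex of the two partners at ωB97M-V/def2-TZVP//B3LYP-D3(BJ)/def2-SVP in the gas phase. For the height, the blind forecast of 20.0 kcal/mol for the barrier in electronic energy above the complex of the two partners at B3LYP-D3(BJ)/def2-SVP in the gas phase came out 10.3 kcal/mol too high.

Turning to C1-B7, at 50% of the stretch of the path in which the bonds change the electronic energy at B3LYP-D3(BJ)/def2-SVP in the gas phase is 9.7 kcal/mol above the complex of the two partners, with C3-C8 at 2.34 Å (bond order 0.28), B7-O6 at 1.59 Å (0.63), C1-B7 at 1.73 Å (0.70).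

At 50% of that stretch the path is not yet at its end: the energy there lies 52.9 kcal/mol above the minimum at the product end of the path. The whole step comes out with a reaction energy of -43.2 kcal/mol in electronic energy between the minima at the two ends of the path at B3LYP-D3(BJ)/def2-SVP in the gas phase.

Do the bonds change together or one after the other? Along the path B7-O6 changes before C1-B7. In the calculation, B7-O6 reaches half of its change at 42% of the stretch of the path in which the bonds change, and C1-B7 reaches half of its change at 66% of that stretch. As to the sequence, the blind forecast that C3-C8 would change before C1-B7 along the path stays open: the calculation does not settle it. The forecast that the path would run in one stage holds: along the path the bonds change in one stage.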